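The forecaster thought of charge the moment it saw `[n:3]1cc(nc2c1[nH]c(=O)n2[C@@H](C)c1ccccc1)OC.C(=O)(NC)[CH2:2][Cl:4]>>n1c2n(c(=O)[nH]c2[n+:3]([CH2:2]C(NC)=O)cc1OC)[C@@H](C)c1ccccc1.[Cl-:4]`: two neutral partners would have to give a cation and an anion. The drawing shows a substitution of halide by the ring nitrogen of a pyridine-type heteroarene. The substrate is a six-membered ring fused to a five-membered ring, and a methoxy group and a phenylethyl group hang from this frame. In the chloroacetamide, C2 is the methylene carbon, bonded to Cl4 and to the amide carbonyl carbon. N3-C2 forms and C2-Cl4 breaks.

The forecaster reasoned that this separation of charge would cost energy with nothing around to stabilise it. The forecaster judged N3 a rather poor nucleophile because the second ring nitrogen and the fused ring would reduce its electron density. It expected the methoxy group and the urea-type nitrogen to push some density back. It reasoned that the amide carbonyl next to C2 would activate that carbon. The forecaster thought that the ring hydrogen on the neighbouring nitrogen could reach the departing chloride and lower the barrier. It assumed that the amide hydrogen might do the same. It reasoned that contacts binding the two reactants to each other would cost some energy on being lost. It expected the carbon-chlorine bond at the transition state to be stretched beyond a normal length, and it expected the forming nitrogen-carbon bond to be short of finished but quite advanced.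

Now for the numbers. A neural network potential named OrbMol v2 produced both geometries and energies. Numbers mean gas-phase electronic energy, counted from the complex of both partners, unless noted.

How large is the barrier? The computation finds a barrier of 36.7 kcal/mol. The blind guess of 27.0 kcal/mol for the barrier ended up 9.7 kcal/mol too low. The path started from a single starting conformer.

Now the bond that breaks. In the reactants the chloroacetamide has C2-Cl4 measuring 1.79 Å at the start of the path, and the saddle point shows C2-Cl4 at 2.35 Å at the saddle. The guess of 2.30 Å for C2-Cl4 lay 0.05 Å too short.

Around the methylene carbon, the computed structure shows N3-C2-Cl4 at 172° at the saddle. For the two changing bonds, GFN2-xTB supplied both the charges and the Wiberg bond orders. The saddle point carries a bond order of 0.47 for C2-Cl4 at the saddle point beside a bond order of 0.39 for N3-C2.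

Then the new bond. The product has N3-C2 at 1.48 Å in the path's last minimum, and the saddle point has an N3-C2 distance of 1.93 Å at the transition state. The forecast of 2.00 Å for N3-C2 was 0.07 Å too long. The potential stands in for ωB97M-V in def2-TZVPD.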